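Looking at `CN1[CH2:6][C:2](c2cccc([N+](=O)[O-])c2)=[C:4](C)[CH2:7]1>>Cn1[cH:6][c:2](-c2cccc([N+](=O)[O-])c2)[c:4](C)[cH:7]1.[H][H]`, the forecaster thought of the hydrogens on C6 and C7 leaving as one molecule.

The step drawn here, read from left to right, is a loss of dihydrogen from a five-membered ring (a 1,4-elimination across the ring).

Reading the drawing for my own notes: the ring has five members, namely the nitrogen, C6, C2, C4 and C7. C6 and C7 are the two ring carbons bonded to the nitrogen, and each is a methylene in the reactant. The nitrogen carries a methyl group, C4 carries another, and C2 carries the nitrophenyl ring. C2 and C4 are joined by the one double bond drawn in the five-membered ring. H6 sits on C6 and H7 sits on C7. H6-C6 and C7-H7 break, H6-H7 forms, and the ring ends up as a pyrrole. In the usual drawing of that pyrrole, C6-C2 and C4-C7 rise to double bonds and C2-C4 drops to a single bond.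

Now the forecaster's route to a barrier. The forecaster reasoned that the electrons of the stretching bonds would collapse into the ring while the two hydrogens would bond to each other over its top. The forecaster argued that two strong carbon-hydrogen bonds would have to break at once for a small return from the new bond at the saddle point, so the barrier should be high. It reasoned that the nitrogen lone pair should weaken the neighbouring carbon-hydrogen bonds somewhat. The forecaster judged the aryl group and the methyl group to be spectators that would hardly alter the energetics. The nitro group was thought to be too remote to matter.

The geometry came next in that reasoning. The forecaster pictured both carbon-hydrogen bonds stretched clearly beyond their normal lengths. H6-H7 should be close to the distance in free dihydrogen but noticeably longer. A symmetric or nearly symmetric saddle point was expected, since both hydrogens stand next to the nitrogen. The forecaster concluded that the transition state should be central.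

Now the calculation, beginning with the lengths. The stretch starts from H6-C6 measuring 1.12 Å at the reactant end of the path, with C7-H7 measuring 1.12 Å. Moving on along the path, the optimised structure has C7-H7 measuring 1.51 Å at the transition state; the forecast of 1.55 Å for C7-H7 is 0.04 Å longer than the calculated value and counts as a hit. The bond at C6 shows H6-C6 measuring 1.49 Å. H6-C6 at the transition state, 1.49 Å, and C7-H7, 1.51 Å, are about the same. For the bond that forms, the computed structure has H6-H7 measuring 1.11 Å at the transition state; the forecast of 0.98 Å for H6-H7 is 0.13 Å shorter than the calculated value. The path ends with H6-H7 measuring 0.76 Å at the product end of the path.

Lengths alone leave open how much bonding is still there. The bond orders are of Wiberg's kind, in the IAO basis and the charges are IAO charges, at B3LYP-D3(BJ)/def2-SVP. The two breaking bonds show a bond order of 0.48 for H6-C6 at the transition state, with a bond order of 0.47 for C7-H7. The new bond stands at a bond order of 0.40 for H6-H7. Inside the ring the calculation has a bond order of 1.17 for C6-C2, a bond order of 1.20 for C4-C7 and a bond order of 1.54 for C2-C4.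

How far has each bond come? H6-H7 has made 40% of its change in bond order. H6-C6 has made 47% of its change in bond order, and C7-H7 has made 49% of its change in bond order. C7-H7 and H6-C6 are about equally far along at the transition state. The three forming and breaking bonds have made 45% of their change in bond order on average at the transition state, with a synchronicity of 0.94 at the transition state. On the look of the transition state, the blind forecast that the transition state would be central holds: the transition state is central.

Then the shape of the path. The path runs in one stage, and along the path C7-H7 and H6-C6 change together.

A quick look at charges, for one hydrogen and its carbon. The charges start from 0.09 e on H6 at the reactant end of the path, with -0.13 e on C6. Next comes -0.02 e on H6 at the transition state, with -0.09 e on C6.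

The energy goes at the end of these notes. Energies are given in free energy (low modes after Grimme, 1 atm) at ωB97M-V/def2-TZVP//B3LYP-D3(BJ)/def2-SVP in the gas phase, unless something else is named, and a barrier is counted from the reactant at its lowest located minimum. For the overall step the calculation gives a -7.2 kcal/mol reaction energy in free energy (low modes after Grimme, 1 atm) between the separate, relaxed molecules of the two sides at ωB97M-V/def2-TZVP//B3LYP-D3(BJ)/def2-SVP in the gas phase. The climb comes out as a barrier in free energy (low modes after Grimme, 1 atm) above the reactant at its lowest located minimum at ωB97M-V/def2-TZVP//B3LYP-D3(BJ)/def2-SVP in the gas phase that comes to 43.8 kcal/mol. The blind forecast of 46.0 kcal/mol for the barrier in free energy (low modes after Grimme, 1 atm) above the reactant at its lowest located minimum at ωB97M-V/def2-TZVP//B3LYP-D3(BJ)/def2-SVP in the gas phase lies 2.2 kcal/mol over the calculated value.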